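Seen as drawn, `C[C@@H:7]1[N:8]=[N:5][CH2:6][CH:1]=[C:9]1c1ccoc1>>C/[CH:7]=[C:9](\c1ccoc1)[CH:1]=[CH2:6].[N:8]#[N:5]`, the first thought is of a six-membered ring that gives up its two nitrogen atoms. The step drawn here, read from left to right, is a retro-Diels-Alder loss of dinitrogen from a 3,6-dihydropyridazine to a diene.

The ring runs through C7, N8, N5, C6, C1 and C9 and closes back on C7. N5 and N8 are joined by a double bond, C1 and C9 by another, and C7-N8 and C6-N5 are single bonds. C7 carries a methyl group and one hydrogen, C6 is a methylene carbon, C1 carries one hydrogen, and C9 carries the furyl group. Read from the drawing, C7-N8 and C6-N5 break, so the two nitrogen atoms leave as dinitrogen. C7-C9 rises to a double bond, C1-C6 rises to a double bond, and C9-C1 drops to a single bond. N5-N8 ends as the triple bond of dinitrogen. The carbon product `[CH2:6]=[CH:1]/[C:9](=[CH:7]/C)c1ccoc1` is a diene with the furyl group on C9, the methyl group on C7 and a methylene end at C6.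

The forecaster reasoned that this step would have a very large driving force. The forecaster argued that dinitrogen would be exceptionally stable and that the diene would gain conjugation with the furan ring. With so strongly downhill a profile, the transition state should resemble the reactant. The two carbon-nitrogen bonds should then be only moderately stretched, and the nitrogen-nitrogen bond should be only partly shortened. The forecaster judged the transition state to be early. The forecaster thought the azo group eager to leave. That eagerness should keep the barrier below that of an all-carbon counterpart. The forecaster assumed that the substituents would make the two cleavages unequal. The forecaster expected partial radical or allylic character to be better supported at C7, next to the carbon with the furyl group, than at the unsubstituted C6, but was probably mistaken to credit the furyl group, which sits on the middle carbon of the C7-C9-C1 allyl unit and cannot delocalise a radical at C7. On the forecaster's reasoning, C7-N8 should be the longer and more advanced bond at the transition state, and C6-N5 should lag behind it. Both bonds would be stretched beyond a normal single bond.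

The calculation now takes over, and its energies rest on one convention: barriers are counted from the minimum at the reactant end of the path; unless something else is named they are given in electronic energy, in the gas phase, at ωB97M-V/def2-TZVP//B3LYP-D3(BJ)/def2-SVP. The whole step comes with a reaction energy in electronic energy between the minima at the two ends of the path at ωB97M-V/def2-TZVP//B3LYP-D3(BJ)/def2-SVP in the gas phase that comes to -36.0 kcal/mol. For the climb itself the calculation arrives at a barrier in electronic energy above the minimum at the reactant end of the path at ωB97M-V/def2-TZVP//B3LYP-D3(BJ)/def2-SVP in the gas phase that comes to 11.8 kcal/mol. The blind forecast of 27.0 kcal/mol for the barrier in electronic energy above the minimum at the reactant end of the path at ωB97M-V/def2-TZVP//B3LYP-D3(BJ)/def2-SVP in the gas phase was 15.2 kcal/mol too high.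

Next come the two carbon-nitrogen bonds, taken one at a time. The optimised path takes C7-N8 from a C7-N8 distance of 1.52 Å at the reactant end of the path to a C7-N8 distance of 1.86 Å at the transition state. The forecast of 2.25 Å for C7-N8 was 0.39 Å too long. The other carbon-nitrogen bond goes from a C6-N5 distance of 1.50 Å at the reactant end of the path to a C6-N5 distance of 1.80 Å at the transition state. The forecast of 2.05 Å for C6-N5 was 0.25 Å too long. Side by side, C6-N5 at the transition state, 1.80 Å, is shorter than C7-N8, 1.86 Å.

Distances alone leave open how much of each bond has gone, and a second scale is needed for that: by bond order is meant the Wiberg bond order in the IAO basis, by charge the IAO charge, at B3LYP-D3(BJ)/def2-SVP. The path has a single stage, and along the path C7-N8 and C6-N5 change together. The bond order of C7-N8 at the transition state, 0.57, and that of C6-N5, 0.61, are about the same. In the rest of the ring the optimised structure has a C7-C9 bond order of 1.23 at the transition state, a C1-C6 bond order of 1.28 and an N5-N8 bond order of 2.34. Alongside these stands a C9-C1 bond order of 1.52.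

The atoms of the two breaking bonds also carry charges. One nitrogen appears as N5 with a charge of -0.09 e at the reactant end of the path and then as N5 with a charge of -0.06 e at the transition state. Its partner appears as N8 with a charge of -0.10 e at the reactant end of the path and then as N8 with a charge of -0.08 e at the transition state. At one carbon end stand C7 with a charge of -0.04 e at the reactant end of the path and then C7 with a charge of -0.06 e at the transition state. The methylene end has C6 with a charge of -0.19 e at the reactant end of the path and then C6 with a charge of -0.21 e at the transition state.

The bond orders can also be read as progress along the way to the products. C7-N8 has covered 39% of the way to its product bond order, and C6-N5 has covered 36% of the way to its product bond order. The two breaking bonds have made 38% of their change in bond order on average. C7-N8 and C6-N5 are about equally far along at the transition state, with a synchronicity of 0.96 at the transition state. For its position along the path, the blind forecast that the transition state would be early holds: the saddle point is early.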